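How close does a forecast made from the bare structures come to the calculated transition state of this step: `CC(=O)[C:4]#[N+:8][N-:6]C.C1CC1[C:2]#[CH:1]>>CC(=O)[c:4]1[n:8][n:6](C)[c:2](C2CC2)[cH:1]1`?

Let us start with what the forecaster had in front of it. It saw the structures, the bonds that change, the level, the medium and what was asked, and it saw no number of the calculation. The step drawn here, read from left to right, is a 1,3-dipolar cycloaddition of a nitrile imine to an alkyne. Partner A is `C[N-:6][N+:8]#[C:4]C(C)=O`, which bears C4, N6 and N8, and partner B is `[CH:1]#[C:2]C1CC1`, which bears C1 and C2.

The drawing shows C4 bound to N8 and carrying the acetyl group, N8 bound to N6, and N6 carrying a methyl group. On the alkyne, C2 carries the cyclopropyl ring and C1 carries a hydrogen. Two bonds form, C4-C1 and N6-C2, and a five-membered ring closes.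

The forecaster reasoned that the step should be strongly exothermic, since two pi bonds would be spent on two new bonds. The transition state should therefore be early. The forecaster judged that the acetyl group would make C4 the electrophilic end of the dipole. The forecaster reasoned that the cyclopropyl group would donate weakly into C2, which would leave C1 as the more nucleophilic alkyne carbon. The main interaction should then run between C4 and C1. C4-C1 should therefore be clearly shorter than N6-C2 at the saddle point. The forecaster reasoned its barrier from two points: the dipole should be reactive, and the acetyl group should narrow the frontier gap.

Now let us go through the calculation, one question at a time. It locates a saddle point with a single imaginary frequency of 287i cm-1. Take the carbon end of the dipole: the optimised structure has C4-C1 at 2.22 Å at the transition state. The forecast of 2.15 Å for C4-C1 is 0.07 Å shorter than the calculated value and counts as a hit. At the nitrogen end, the structure has N6-C2 at 3.02 Å. The forecast of 2.55 Å for N6-C2 is 0.47 Å shorter than the calculated value. For scale, the finished ring has C4-C1 at 1.42 Å at the product end of the path and N6-C2 at 1.38 Å.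

Distances are one measure, and electron sharing is another. By bond order is meant the Wiberg bond order in the IAO basis, by charge the IAO charge, at B3LYP-D3(BJ)/def2-SVP. The saddle point has C4-C1 with a bond order of 0.21 at the transition state and N6-C2 with a bond order of 0.06. The bonds of the old frame stand beside these, with N8-N6 with a bond order of 1.53, C4-N8 with a bond order of 1.95 and C1-C2 with a bond order of 2.66. C4-C1 has covered 16% of the way to its product bond order, and N6-C2 has covered 5% of the way to its product bond order. The motion across the saddle point gives one view of the same pair: of the stretching of the two forming bonds in the imaginary mode, C4-C1 makes up 93%. On average the two forming bonds stand at 10% of their change in bond order at the transition state. The blind forecast that the transition state would be early holds: the transition state is early.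

The energies come next. The setting, unless another is named: electronic energy, ωB97M-V/def2-TZVP//B3LYP-D3(BJ)/def2-SVP, the gas phase, with a barrier measured from the complex of the two partners. Reshaping the dipole costs 11.4 kcal/mol of electronic energy to distort partner A into its transition-state shape at B3LYP-D3(BJ)/def2-SVP in the gas phase. The alkyne needs 1.5 kcal/mol of electronic energy to distort partner B into its transition-state shape at B3LYP-D3(BJ)/def2-SVP in the gas phase. Against these costs stands an electronic interaction energy of -12.6 kcal/mol between the two distorted partners at the transition state at B3LYP-D3(BJ)/def2-SVP in the gas phase. Over the whole step, the calculation gives a -111.8 kcal/mol reaction energy between the minima at the two ends of the path, in electronic energy at ωB97M-V/def2-TZVP//B3LYP-D3(BJ)/def2-SVP in the gas phase. Finally, the climb to the saddle point: the step has a barrier that comes to 10.8 kcal/mol above the complex of the two partners, in electronic energy at ωB97M-V/def2-TZVP//B3LYP-D3(BJ)/def2-SVP in the gas phase. The blind forecast of 13.0 kcal/mol for the barrier in electronic energy above the complex of the two partners at ωB97M-V/def2-TZVP//B3LYP-D3(BJ)/def2-SVP in the gas phase lies 2.2 kcal/mol over the calculated value.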